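A: All the forecaster could see were the structures, the bonds that change, the level, the medium and the question asked; it saw no number from the calculation. The step it had in front of it: `C/[N:7]=[CH:1]/[CH:9]=[CH:5]\[O:2][C:6](=O)c1cccc(F)c1>>C[N:7](/[CH:1]=[CH:9]\[CH:5]=[O:2])[C:6](=O)c1cccc(F)c1`.

B: Walk me along the chain of the reactant.

A: N7 carries a methyl group and is double-bonded to C1. C1 is joined to C9, C9 is double-bonded to C5, and C5 is joined to O2. O2 is bonded to C6, the carbonyl carbon of an ester whose aryl ring bears a fluorine.

B: And what changes on the way to the product?

A: N7-C6 forms and O2-C6 breaks. C5-O2 rises to a double bond, and C1-C9 rises to a double bond. N7-C1 drops to a single bond, and C9-C5 drops to a single bond.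

A: The step drawn here, read from left to right, is a 1,5-shift of an acyl group from oxygen to nitrogen.

B: What did the forecaster make of the two bonds at C6?

A: It reasoned that C6 would pass through a roughly tetrahedral geometry with both partial bonds long. The forecaster expected N7-C6 to be the longer of the two, since the carbon-oxygen bond would start from a shorter length in the ester.

B: And the barrier?

A: The forecaster assumed that a neutral acyl transfer with no catalyst would have to cross a real barrier.

B: What look did it give the transition state?

A: The forecaster reasoned that an amide paired with a conjugated enal should be much more stable than an imine paired with an enol ester. The forecaster concluded that this should pull the transition state somewhat toward the reactant side. The forecaster judged that the rigid loop and the need to pyramidalize C6 would keep it close to balanced, and that it would be central.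

B: Then let us go to the calculation. What do its energies refer to?

A: Barriers are counted from the minimum at the reactant end of the path; unless something else is named they are given in free energy (low modes after Grimme, 1 M), in the gas phase, at ωB97M-V/def2-TZVP//B3LYP-D3(BJ)/def2-SVP.

B: How high is the climb?

A: The calculation gives a barrier of 10.4 kcal/mol in free energy (low modes after Grimme, 1 M) above the minimum at the reactant end of the path at ωB97M-V/def2-TZVP//B3LYP-D3(BJ)/def2-SVP in the gas phase. The blind forecast of 25.0 kcal/mol for the barrier in free energy (low modes after Grimme, 1 M) above the minimum at the reactant end of the path at ωB97M-V/def2-TZVP//B3LYP-D3(BJ)/def2-SVP in the gas phase lies 14.6 kcal/mol over the calculated value.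

B: And between the two ends?

A: Computed, that comes to a reaction energy of -3.6 kcal/mol in free energy (low modes after Grimme, 1 M) between the minima at the two ends of the path at ωB97M-V/def2-TZVP//B3LYP-D3(BJ)/def2-SVP in the gas phase. The path has a single stage.

B: Now the geometry, beginning with the new bond.

A: The new bond ends up as N7-C6 at 1.43 Å at the product end of the path, and the path passes through N7-C6 at 1.83 Å at the transition state. The forecast of 1.90 Å for N7-C6 is 0.07 Å longer than the calculated value and counts as a hit.

B: The bond to the leaving oxygen?

A: In the ester the reference is O2-C6 at 1.38 Å at the reactant end of the path, next to O2-C6 at 1.54 Å at the transition state. The forecast of 1.75 Å for O2-C6 is 0.21 Å longer than the calculated value.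

B: What do bond orders and charges add, and how are they defined?

A: The charges are IAO charges and the bond orders are of Wiberg's kind, in the IAO basis, at B3LYP-D3(BJ)/def2-SVP. At the saddle point the pair at C6 has a bond order of 0.47 for N7-C6 at the transition state and a bond order of 0.70 for O2-C6.

B: And the chain between N7 and O2?

A: Its nitrogen end carries a bond order of 1.66 for N7-C1, beside a bond order of 1.22 for C1-C9. Its oxygen end carries a bond order of 1.57 for C9-C5, beside a bond order of 1.24 for C5-O2.

B: Charges on the three atoms at the centre of the transfer?

A: For the nitrogen the pair is a charge of -0.26 e on N7 at the reactant end of the path and a charge of -0.17 e on N7 at the transition state. For the carbonyl carbon the pair is a charge of 0.53 e on C6 at the reactant end of the path and a charge of 0.50 e on C6 at the transition state. For the oxygen the pair is a charge of -0.32 e on O2 at the reactant end of the path and a charge of -0.34 e on O2 at the transition state.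

B: How far along the way is the saddle point, then?

A: N7-C6 has covered 45% of the way to its product bond order, and O2-C6 has covered 29% of the way to its product bond order. On average the two forming and breaking bonds stand at 37% of their change in bond order, with a synchronicity of 0.79 at the transition state. The blind forecast that the transition state would be central does not hold: this is an early transition state.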